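Notes to self, bonds first. In `FC(F)(F)/[C:3](=[CH:7]\CCC[CH:9]=[CH2:1])[CH:6]=[CH2:2]>>FC(F)(F)[C:3]1=[CH:6][CH2:2][CH2:1][C@@H:9]2CCC[C@@H:7]21`, C7-C9 and C2-C1 form. No bond breaks outright. C7-C3, C6-C2 and C9-C1 each drop to a single bond, and C3-C6 rises to a double bond.

As drawn, from left to right, this step is an intramolecular Diels-Alder reaction.

Going through the reactant atom by atom: C3 carries the trifluoromethyl group, is double-bonded to C7 and single-bonded to C6. C6 is double-bonded to C2, a terminal methylene carbon. C7 holds a tether of three methylene groups that ends at C9, and C9 is double-bonded to C1, the other terminal methylene carbon. So the two reacting parts belong to one molecule, linked by that tether.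

Now the product side. The new bond C7-C9 closes the tether into a ring, and the new bond C2-C1 closes a ring that runs through C3, C6, C2, C1, C9 and C7. The product has a six-membered ring fused to a five-membered ring, and the two rings share one bond. C7 and C9 are the ring-fusion carbons, each with one hydrogen, and the trifluoromethyl group stays on C3.

The structures leave the energy profile open, so on to the calculation. Convention for these notes: the setting, unless another is named: electronic energy, B3LYP-D3(BJ)/def2-SVP, the gas phase, with a barrier measured from the minimum at the reactant end of the path. Also, by bond order is meant the Wiberg bond order in the IAO basis.

The atoms to watch are C7 and C9, and C2 and C1: at 3% of the stretch of the path in which the bonds change, the electronic energy at B3LYP-D3(BJ)/def2-SVP in the gas phase is 9.0 kcal/mol above the minimum at the reactant end of the path, with C7-C9 at 2.70 Å (bond order 0.05), C2-C1 at 2.68 Å (0.07).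

Where does the transition state lie? The transition state comes at 43% of the stretch of the path in which the bonds change. In the calculation, the path runs in one stage.

How high is the climb? The calculation gives an 18.5 kcal/mol barrier above the minimum at the reactant end of the path, in electronic energy at B3LYP-D3(BJ)/def2-SVP in the gas phase. Right beside it stands a 23.3 kcal/mol barrier above the minimum at the reactant end of the path, in electronic energy at ωB97M-V/def2-TZVP//B3LYP-D3(BJ)/def2-SVP in the gas phase.

Is the transition state early or late? At the transition state the two forming bonds stand, on average, at 35% of their change in bond order; under 40% counts as early and over 60% as late, so it is early; the per cent of the stretch measures something else, the place on the way.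

At the saddle point the two rings meet at a reacting carbon-carbon bond, and the ring fusion is cis.

Back to the same four atoms, C7, C9, C2 and C1: at 98% of the stretch of the path in which the bonds change, the electronic energy at B3LYP-D3(BJ)/def2-SVP in the gas phase is 25.2 kcal/mol below the minimum at the reactant end of the path, with C7-C9 at 1.73 Å (bond order 0.91), C2-C1 at 1.60 Å (0.97).

From the point at 98% of that stretch the energy has 16.1 kcal/mol yet to fall to the minimum at the product end of the path. The step comes to a -41.3 kcal/mol reaction energy between the minima at the two ends of the path, in electronic energy at B3LYP-D3(BJ)/def2-SVP in the gas phase.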